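`O=[C:1]=[CH:8]F.CC(C)(C)C[CH:7]=[O:4]`

Two bonds have to be made in this step, C8-C7 and C1-O4, and no bond breaks entirely: C8-C1 drops to a single bond, and C7-O4 drops to a single bond. The partners are the ketene `O=[C:1]=[CH:8]F`, with fluorine on C8, and the aldehyde `CC(C)(C)C[CH:7]=[O:4]`, whose carbonyl carbon C7 bears a neopentyl chain. The product `CC(C)(C)C[C@@H:7]1[O:4][C:1](=O)[C@H:8]1F` is a four-membered lactone ring, with fluorine on C8 and the neopentyl chain on C7.

The saddle point of this step and the minima on both sides were optimised at B3LYP-D3(BJ)/def2-SVP; every other level in this discussion is a single point on those structures. How high is the barrier at the level of the optimisation? What reaction energy belongs to the step? And how far do both numbers differ from level to level? Barriers are counted from the separated molecules; unless something else is named they are given in electronic energy, in the gas phase, at B3LYP-D3(BJ)/def2-SVP. The calculation finds a barrier in electronic energy above the separated molecules at B3LYP-D3(BJ)/def2-SVP in the gas phase that comes to 6.3 kcal/mol. The step as a whole comes with a -45.5 kcal/mol reaction energy in electronic energy between the separate, relaxed molecules of the two sides at B3LYP-D3(BJ)/def2-SVP in the gas phase.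

Of the further levels, two share a basis set, and they come next. One of this pair has a barrier in electronic energy above the separated molecules at B3LYP/6-31G(d)//B3LYP-D3(BJ)/def2-SVP in the gas phase that comes to 9.3 kcal/mol. For the whole step, it has a -41.9 kcal/mol reaction energy in electronic energy between the separate, relaxed molecules of the two sides at B3LYP/6-31G(d)//B3LYP-D3(BJ)/def2-SVP in the gas phase. What is the shift in the barrier? Here, in electronic energy in the gas phase, the change from B3LYP-D3(BJ)/def2-SVP to B3LYP/6-31G(d)//B3LYP-D3(BJ)/def2-SVP raises the barrier, counted from the separated molecules, by 3.0 kcal/mol.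

The other member of the pair has a barrier in electronic energy above the separated molecules at B3LYP-D3(BJ)/6-31G(d)//B3LYP-D3(BJ)/def2-SVP in the gas phase that comes to 5.3 kcal/mol. The whole step then carries a -46.5 kcal/mol reaction energy in electronic energy between the separate, relaxed molecules of the two sides at B3LYP-D3(BJ)/6-31G(d)//B3LYP-D3(BJ)/def2-SVP in the gas phase. The shift is small this time: in electronic energy in the gas phase, the change from B3LYP-D3(BJ)/def2-SVP to B3LYP-D3(BJ)/6-31G(d)//B3LYP-D3(BJ)/def2-SVP moves the barrier, counted from the separated molecules, by 1.0 kcal/mol, which counts as about the same.

One level remains, with the basis set of the optimisation and another functional. It yields a barrier in electronic energy above the separated molecules at ωB97X-D/def2-SVP//B3LYP-D3(BJ)/def2-SVP in the gas phase that comes to 10.1 kcal/mol. Reactants and product are separated by a -51.1 kcal/mol reaction energy in electronic energy between the separate, relaxed molecules of the two sides at ωB97X-D/def2-SVP//B3LYP-D3(BJ)/def2-SVP in the gas phase. For the barrier, in electronic energy in the gas phase, the change from B3LYP-D3(BJ)/def2-SVP to ωB97X-D/def2-SVP//B3LYP-D3(BJ)/def2-SVP raises the barrier, counted from the separated molecules, by 3.8 kcal/mol.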